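`COc1cccc([C:6]#[N+:7][CH2-:1])c1.C[N:8]=[CH2:4]`

Student: How do these two molecules join into a ring, and what happens on the way there?

Tutor: Start with the bonds that have to be made, C6-C4 and C1-N8, in the reaction as drawn: `COc1cccc([C:6]#[N+:7][CH2-:1])c1.C[N:8]=[CH2:4]>>COc1cccc([C:6]2=[N:7][CH2:1][N:8](C)[CH2:4]2)c1`. Take the left side piece by piece. There stands `[CH2-:1][N+:7]#[C:6]c1cccc(OC)c1`, drawn with a minus sign on C1 and a plus sign on N7. N7 sits between C1 and C6, and C6 is joined to N7 by a triple link. C6 also carries a benzene ring with a methoxy group on it. Beside it stands `[CH2:4]=[N:8]C`: C4 is a methylene end, double-bonded to N8, and N8 carries a methyl group.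

Now the right side. The product `COc1cccc([C:6]2=[N:7][CH2:1][N:8](C)[CH2:4]2)c1` holds a five-membered ring. Going round it, you meet C6, N7, C1, N8 and C4, and then C6 again. That walk runs through both new bonds. C4-N8 drops to a single bond in the product, and the link between C6 and N7 is drawn double there. The benzene ring stays on C6 and the methyl group stays on N8.

As drawn, from left to right, this step is a 1,3-dipolar cycloaddition of a nitrile ylide to an imine.

Two things stay open: where the transition state lies, and how the two new bonds change relative to each other. A word on conventions comes next. Here, energies are given in electronic energy at B3LYP-D3(BJ)/def2-SVP in the gas phase and a barrier is counted from the complex of the two partners, unless something else is named. Likewise, by bond order is meant the Wiberg bond order in the IAO basis, by charge the IAO charge.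

Where does the transition state lie? The transition state lies at 45% of the stretch of the path in which the bonds change. Look at C6-C4 and C1-N8 at that place on the computed path: once 45% of the stretch of the path in which the bonds change lies behind, the electronic energy at B3LYP-D3(BJ)/def2-SVP in the gas phase has come to 9.2 kcal/mol above the complex of the two partners; C6-C4 measures 2.31 Å (bond order 0.29), C1-N8 measures 2.40 Å (0.22).

How high is the barrier? The calculation finds a barrier of 9.2 kcal/mol in electronic energy above the complex of the two partners at B3LYP-D3(BJ)/def2-SVP in the gas phase. Right beside it stands a barrier of 10.5 kcal/mol in electronic energy above the complex of the two partners at ωB97M-V/def2-TZVP//B3LYP-D3(BJ)/def2-SVP in the gas phase.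

Keep your eye on the same atoms, C6, C4, C1 and N8, at the next point of the computed path: once 75% of the stretch of the path in which the bonds change lies behind, the electronic energy at B3LYP-D3(BJ)/def2-SVP in the gas phase has come to 8.4 kcal/mol below the complex of the two partners; C6-C4 measures 1.97 Å (bond order 0.73), C1-N8 measures 1.92 Å (0.70).

Note that the point at 75% of that stretch is not the path's end: its energy stands 49.2 kcal/mol above the minimum at the product end of the path. The step has a -57.6 kcal/mol reaction energy in electronic energy between the minima at the two ends of the path at B3LYP-D3(BJ)/def2-SVP in the gas phase.

Do C6-C4 and C1-N8 change together or one after the other? Along the path C6-C4 and C1-N8 change together. Along the path the bonds change in one stage.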